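Two bonds have to be made in `CCC/[C:6](C)=[S+:1]/[O-:7].c1coc([C:3]#[CH:8])n1>>CCC[C@@:6]1(C)[S:1][O:7][CH:8]=[C:3]1c1ncco1`: C6-C3 and O7-C8, and no bond has to break. What happens to the bonds already there? C6-S1 drops to a single bond. C3-C8, a triple bond as drawn, drops to a double bond. S1-O7 is single on both sides as drawn.

Which atoms meet which? One reactant holds a chain of three atoms: C6, S1 and O7. C6 carries a methyl group and a propyl group and is double-bonded to S1. S1 bears the formal positive charge, and O7, joined to S1 alone, bears the formal negative charge. The other reactant is an oxazole ring with a triple bond on the ring carbon between oxygen and nitrogen. C3 is the alkyne carbon attached to that ring; C8 is the terminal alkyne carbon and carries one hydrogen. The two ends of the chain go to the two ends of the triple bond: C6 to C3, and O7 to C8.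

What does the product look like? C6, S1, O7, C8 and C3 make a five-membered ring, closed by the two new bonds. C3 and C8 are the double-bonded pair in that ring, with the hydrogen staying on C8 and the oxazole ring staying on C3. C6 is now a ring carbon with four different substituents: methyl, propyl, S1 and C3. The product is drawn with one configuration at C6. Neither S1 nor O7 bears a formal charge in the product, and the oxazole ring is untouched.

How does the calculation reach that ring? It treats the change as a single step: C6-C3 and O7-C8 form in the same step, and at the saddle point the reacting atoms form a ring of five atoms.

How high does that saddle point lie?

Each number in a solvent rests on single points at the gas-phase geometries, in electronic energy at B3LYP-D3(BJ)/def2-SVP, and is set against the gas phase; the barrier is counted from the complex of the two partners; up to 0.5 kcal/mol counts as about the same. The calculation assigns this step a barrier of 18.7 kcal/mol in the gas phase. In acetonitrile the conductor-like model raises the barrier by 1.6 kcal/mol and SMD raises it by 1.1 kcal/mol. In toluene the conductor-like model raises the barrier by 0.9 kcal/mol and SMD raises it by 0.5 kcal/mol: the second counts as about the same as in the gas phase. In the conductor-like model the barrier comes out 0.7 kcal/mol higher in acetonitrile than in toluene.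

Charges are IAO charges. The labelled atoms are C6, S1 and O7 of the three-atom chain and C3 and C8 of the triple bond; at them C6-C3 and O7-C8 form, C6-S1 drops to a single bond, C3-C8 drops to a double bond, and S1-O7 is drawn single on both sides. At the transition state the labelled atoms bear 0.44 e less charge, signs aside, than at the reactant end of the path. Take 100 steps computed alike whose labelled atoms bear over 0.10 e less charge, signs aside, at the transition state: acetonitrile in the conductor-like model lowers the barrier in 31 of them, leaves it about the same in 37 and raises it in 32; this step is among the 32 with the higher barrier; in SMD acetonitrile raises this step's barrier. The def2-SVP basis is too small for the bonds of oxidised sulfur. B3LYP-D3(BJ)/def2-SVP puts this step's gas-phase barrier too low: on the same geometries ωB97M-V/def2-TZVP gives 26.2 kcal/mol.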